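Which bonds have to be made and which have to be broken in `C[N-:1][N+:5]#[C:9]C(F)(F)F.CO[CH:7]=[CH2:2]>>CO[C@@H:7]1[C:9](C(F)(F)F)=[N:5][N:1](C)[CH2:2]1`, and how high is the barrier of that step?

The step drawn here, read from left to right, is a 1,3-dipolar cycloaddition of a nitrile imine to an alkene.

Two bonds have to be made, C9-C7 and N1-C2, and no bond has to be broken outright: C9-N5 drops to a double bond, and C7-C2 drops to a single bond. The molecule on the left is the nitrile imine, a chain of N1, N5 and C9. N1 bears a methyl group and a negative formal charge. N5 stands in the middle of the chain, bears the positive formal charge and has no substituent. C9 is joined to N5 by a triple bond as drawn and bears a trifluoromethyl group. The other molecule is the alkene, with C7-C2 as its double bond. C7 bears one hydrogen and a methoxy group, attached through the oxygen, and C2 is a methylene end with two hydrogens. The two ends of the chain meet the two ends of the alkene: C9 is joined to C7, the carbon with the methoxy group, and N1 is joined to C2, the methylene end. N1-N5 is drawn as a single bond on both sides of the arrow.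

The product has a new five-membered ring of C7, C9, N5, N1 and C2, with its one double bond between C9 and N5 and with no formal charge on either nitrogen. C7 now bears its hydrogen, the methoxy group and two ring bonds, and it is a stereocentre, drawn in one configuration. C9 bears the trifluoromethyl group, N1 bears the methyl group and three single bonds, and C2 is a ring methylene.

Counted from the separated molecules; in this class two molecules meet at the saddle point; all at B3LYP-D3(BJ)/def2-SVP, geometries and harmonic frequencies too, as ideal gases at 298.15 K and 1 atm each. Added here are the changes in zero-point energy and thermal enthalpy and the entropy term, which is minus the temperature times the change in entropy. This reaction's barrier: 4.6 kcal/mol in electronic energy, 19.1 kcal/mol in free energy; the correction is +14.5 kcal/mol. By itself the entropy term is +14.2 kcal/mol: two molecules that moved freely are one unit at the saddle point, and that motion is now vibration. Over 176 counted reactions of the class: a median of +13.2 kcal/mol, +12.5 kcal/mol to +14.3 kcal/mol for four in five; here it lies over that range. A margin of 1.1 kcal/mol around the electronic barrier plus 13.2 kcal/mol took in at least four in five of these reactions: keep it for a further reaction. 4.6 kcal/mol plus 13.2 kcal/mol makes 17.8 kcal/mol; computed: 19.1 kcal/mol; the gap, 1.3 kcal/mol, lies outside the margin.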